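`N#CC[N+:7]([B-:6](Cl)(Cl)[CH2:4][CH:1]=[CH2:9])=[CH2:2]`

Ring first: at the saddle point the reacting atoms C2, N7, B6, C4, C1 and C9 make a ring of six, a boat. The step as drawn: `N#CC[N+:7]([B-:6](Cl)(Cl)[CH2:4][CH:1]=[CH2:9])=[CH2:2]>>N#CC[N:7]([B:6](Cl)Cl)[CH2:2][CH2:9][CH:1]=[CH2:4]`.

Reading the left side. B6 carries two chlorines and a three-carbon chain attached through C4, with C1 in the middle and C9 at the terminal end of its double bond. N7 is bonded to B6, carries a methylene bearing the cyano group, and is double-bonded to the methylene carbon C2. Formal charges: plus on N7, minus on B6. On the right no formal charges remain, and C2 is joined to C9. So C9-C2 forms and C4-B6 breaks. C1-C4 rises to a double bond, C9-C1 drops to a single bond, and N7-C2 drops to a single bond. The step drawn here, read from left to right, is a transfer of the allyl group from boron to the imine carbon within the adduct of an allylborane with an imine, over a ring of six, giving an aminoborane.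

The saddle point and the minima on both sides were optimised at B3LYP-D3(BJ)/def2-SVP, and every other level in these notes is a single point on those geometries. Open questions for my later self: how high is the barrier for this step? What do the other levels give for the same saddle point? How far does the number differ from level to level?

The setting, unless another is named: electronic energy, B3LYP-D3(BJ)/def2-SVP, the gas phase, with a barrier measured from the reactant at its lowest located minimum. My anchor for this step is a 12.5 kcal/mol barrier above the reactant at its lowest located minimum, in electronic energy at B3LYP-D3(BJ)/def2-SVP in the gas phase. The first single point shows a 14.2 kcal/mol barrier above the reactant at its lowest located minimum, in electronic energy at B3LYP/def2-SVP//B3LYP-D3(BJ)/def2-SVP in the gas phase. On the same geometries, the next one comes to a 14.1 kcal/mol barrier above the reactant at its lowest located minimum, in electronic energy at B3LYP-D3(BJ)/def2-TZVP//B3LYP-D3(BJ)/def2-SVP in the gas phase. Another single point gives a 10.7 kcal/mol barrier above the reactant at its lowest located minimum, in electronic energy at PBE0-D3(BJ)/def2-SVP//B3LYP-D3(BJ)/def2-SVP in the gas phase. The final one in this series has an 11.5 kcal/mol barrier above the reactant at its lowest located minimum, in electronic energy at PBE0-D3(BJ)/def2-TZVP//B3LYP-D3(BJ)/def2-SVP in the gas phase.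

On to the product, `C=CCCN(CC#N)B(Cl)Cl`. Its anchor number is a -24.8 kcal/mol reaction energy between the reactant and the product, each at its lowest located minimum, in electronic energy at B3LYP-D3(BJ)/def2-SVP in the gas phase. Single points on the same geometries show a -25.1 kcal/mol reaction energy between the reactant and the product, each at its lowest located minimum, in electronic energy at B3LYP/def2-SVP//B3LYP-D3(BJ)/def2-SVP in the gas phase and a -22.8 kcal/mol reaction energy between the reactant and the product, each at its lowest located minimum, in electronic energy at B3LYP-D3(BJ)/def2-TZVP//B3LYP-D3(BJ)/def2-SVP in the gas phase. The remaining two are a -25.4 kcal/mol reaction energy between the reactant and the product, each at its lowest located minimum, in electronic energy at PBE0-D3(BJ)/def2-SVP//B3LYP-D3(BJ)/def2-SVP in the gas phase and a -23.9 kcal/mol reaction energy between the reactant and the product, each at its lowest located minimum, in electronic energy at PBE0-D3(BJ)/def2-TZVP//B3LYP-D3(BJ)/def2-SVP in the gas phase.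

Now the shifts in the barrier, in the same order. At B3LYP-D3(BJ)/def2-SVP, in electronic energy, the D3(BJ) dispersion term lowers the barrier, counted from the reactant at its lowest located minimum, by 1.7 kcal/mol. Next, with B3LYP-D3(BJ)/def2-SVP as the reference, B3LYP-D3(BJ)/def2-TZVP//B3LYP-D3(BJ)/def2-SVP gives a barrier, counted from the reactant at its lowest located minimum, that is 1.6 kcal/mol higher, in electronic energy in the gas phase. And with B3LYP-D3(BJ)/def2-SVP as the reference, PBE0-D3(BJ)/def2-SVP//B3LYP-D3(BJ)/def2-SVP gives a barrier, counted from the reactant at its lowest located minimum, that is 1.8 kcal/mol lower, in electronic energy in the gas phase.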